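Read the groups off the drawing, and start with the whole reaction: `CC[C:8](C)=[C:1]=O.[CH2:7]=[O:3]>>CC[C@:8]1(C)[C:1](=O)[O:3][CH2:7]1`. As drawn, from left to right, this step is a [2+2] cycloaddition of a ketene with a carbonyl compound to a beta-lactone.

What sits on the reacting atoms of the ketene? C8 carries an ethyl group and a methyl group, and it bears no hydrogen. Its neighbour C1 carries no hydrogen either: it stands between two double bonds, one to C8 and one to the ketene's own oxygen. Now the other molecule. What is it? Formaldehyde, with C7 and O3 joined by a double bond. C7 bears two hydrogens and no other group, and O3 bears nothing beyond C7. Four atoms react, then, two from each molecule. The ethyl group, the methyl group, the ketene's oxygen and the two hydrogens on C7 stand beside them and keep their bonds.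

Which end of formaldehyde meets which end of the ketene? The labels tell you. C8-C7 forms, joining the carbon with the ethyl and methyl groups to the carbon of formaldehyde. C1-O3 forms, joining the central carbon of the ketene to the oxygen of formaldehyde. That makes two new bonds. Which bonds give up order in exchange? C8-C1 drops to a single bond, and C7-O3 drops to a single bond. Does anything break outright? Nothing does: each of the four atoms stays bonded to the neighbour it had. The double bond from C1 to the ketene's oxygen stands on both sides of the arrow.

And what is new in the product? A four-membered ring holds C8, C1, O3 and C7, with O3 as its ring oxygen, and C8 now has four carbon neighbours and is drawn as a stereocentre with one defined configuration.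

Counted from the separated molecules; in this class two molecules meet at the saddle point; all at B3LYP-D3(BJ)/def2-SVP, geometries and harmonic frequencies too, as ideal gases at 298.15 K and 1 atm each. The Gibbs free energy of activation is the electronic barrier plus the changes in zero-point energy and thermal enthalpy, plus the entropy term, which is minus the temperature times the change in entropy. This reaction's barrier: 21.0 kcal/mol in electronic energy, 34.8 kcal/mol in free energy; the correction is +13.8 kcal/mol. By itself the entropy term is +12.8 kcal/mol: two molecules that moved freely are one unit at the saddle point, and that motion is now vibration. 380 reactions of the class are counted: their median correction is +14.2 kcal/mol, and four of five run from +13.6 kcal/mol to +15.1 kcal/mol; here it lies inside that range. A margin of 0.9 kcal/mol around the electronic barrier plus 14.2 kcal/mol took in at least four in five of these reactions: keep it for a further reaction. 21.0 kcal/mol plus 14.2 kcal/mol makes 35.2 kcal/mol; computed: 34.8 kcal/mol; the gap, 0.4 kcal/mol, lies inside the margin.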